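`[H]/N=[C:4](/N)[CH2:9][O:7][CH:2]=O`

The bonds to make and break run among C4, C2, C9 and O7 in `[H]/N=[C:4](/N)[CH2:9][O:7][CH:2]=O>>[O:7]=[CH2:9].[H]/N=[C:4](/N)[CH:2]=O`. A carbon-carbon bond forms, a carbon-carbon bond breaks, a carbon-oxygen bond breaks and a carbon-oxygen single bond becomes a double bond: this step and the other members of its class, steps that start from one molecule, taken from two public data sets and computed anew, share this pattern of bonds. The sorting looks at the changing bonds and at which of them share an atom, at nothing beyond in the molecule; the members hold up to 10 non-hydrogen atoms. Take the reactant. It is a formate ester of a hydroxymethyl amidine, one molecule with no partner. C4 is the amidine carbon: it carries an imine nitrogen with its hydrogen, an amino group and the methylene carbon C9. C9 bears two hydrogens and is joined to the ester oxygen O7. O7 links on to C2, the formate carbon, which bears one hydrogen and a carbonyl oxygen. As drawn, C4, C9, O7 and C2 make an open chain, and C4-C2 is the new bond, between the two ends of that chain. C9-C4 breaks and C2-O7 breaks, which cuts the chain into two parts. C9-O7 rises to a double bond. At the saddle point the reacting atoms form a ring of four atoms. Two molecules come out: formaldehyde, from C9 and O7, and an amidine whose carbon C4 now bears the formyl group of C2 in place of C9. Counted from the minimum at the reactant end of the path: electronic energies, gas phase, geometries from B3LYP-D3(BJ)/def2-SVP throughout. From M06-2X/def2-TZVP to ωB97M-V/def2-TZVP this step's barrier goes from 87.9 kcal/mol to 87.2 kcal/mol: by -0.7 kcal/mol. Eight of ten of the 107 steps of its class computed alike show a move between -2.2 kcal/mol and 0.0 kcal/mol, with a median of -1.2 kcal/mol: this step lies inside that span. For a next step of this class computed alike, add the class's median to its barrier at M06-2X/def2-TZVP and allow 1.2 kcal/mol either way for the barrier at ωB97M-V/def2-TZVP: in the class itself that held for eight of ten or more of the steps. Taken as it is, this step's barrier at M06-2X/def2-TZVP misses the one at ωB97M-V/def2-TZVP by 0.7 kcal/mol; once the median is added the distance is 0.5 kcal/mol (the sum: 86.7 kcal/mol): within the allowance. This step belongs to the 107 steps counted.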